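`CN(C)[C:2]([O:6][CH2:4][C:7](C)=[CH2:9])=[S:3]`

How far along its path does the saddle point of this rearrangement lie, and does the step go with its class?

Begin with the ring of atoms in which the bonds change: at the saddle point the reacting atoms S3, C2, O6, C4, C7 and C9 form a ring of six atoms, in a chair. To see where those atoms stand in the two molecules, take the reaction as drawn: `CN(C)[C:2]([O:6][CH2:4][C:7](C)=[CH2:9])=[S:3]>>CN(C)[C:2](=[O:6])[S:3][CH2:9][C:7](C)=[CH2:4]`.

As drawn, from left to right, this step is a concerted [3,3] rearrangement of an O-allylic thiono compound to the S-allylic thiolo compound.

Now walk round the atoms one at a time, starting on the left of the arrow. C2 is the carbon at the centre of the reactant, and it has three neighbours: the nitrogen of a dimethylamino group, S3 by a double bond, and O6 by a single bond. O6 is bonded in turn to C4, a methylene carbon with two hydrogens. C4 is bonded to C7, and C7 carries a methyl group and a double bond to C9, a terminal methylene carbon with two hydrogens.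

On the right of the arrow, C2 keeps its dimethylamino group, but O6 is now the atom joined to it by a double bond, and S3 is joined to it by a single bond. S3 is bonded to C9, and C9 to C7. C7 keeps its methyl group and carries a double bond to C4, which is now the terminal methylene carbon.

Set the two drawings side by side and the changes can be read off. S3-C9 forms, a new bond between the sulfur and a methylene carbon. O6-C4 breaks, and the oxygen is parted from the other methylene carbon. In the same step C2-O6 rises to a double bond and S3-C2 drops to a single bond. Along the carbon chain, C4-C7 rises to a double bond and C7-C9 drops to a single bond.

As for what stands at the reacting atoms, the methyl group sits on C7, the middle one of the three carbons C4, C7 and C9, and the two methyl groups of the amino nitrogen sit one atom away from C2. Both ends of the step are neutral molecules built from the same atoms.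

A bond's progress is the share made of its change in Wiberg bond order from end to end of the path; the energies, electronic, in the gas phase, at B3LYP-D3(BJ)/def2-SVP, count from the minimum at the reactant end of the path.

This step's barrier is 27.3 kcal/mol and its reaction energy -6.0 kcal/mol.

The saddle point in numbers: S3-C9 2.60 Å (bond order 0.29) and O6-C4 1.90 Å (bond order 0.43).

On the mean the two forming and breaking bonds have come 41% of their way at the saddle point; the 205 steps of its class computed alike show a median of 42%, eight of ten between 40% and 44%: this step lies at the lower edge of that span, within a point of its end.

These steps split at their median reaction energy, -11.7 kcal/mol: the more downhill half has its saddle points at a median of 41%, the other half at 43%: 2 points apart, the more downhill half the less far along, but step by step the tie is weak (a correlation of +0.47 between reaction energy and progress; under +0.50): in this class the two halves do not part clearly; this step is of the less downhill half.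

Three classes, computed alike and ordered by their median reaction energies, each with that median and, behind it, the median of how far the bonds have come at its saddle points: a 1,3-dipolar cycloaddition of a sulfine (a thiocarbonyl oxide) to an alkyne, 695 steps: -56.6 kcal/mol, 30%; this step's class, 205 steps: -11.7 kcal/mol, 42%; a loss of carbon monoxide from a furan-2,3-dione to an alpha-oxoketene, 328 steps: +19.0 kcal/mol, 68%.

In 0 of every 100 steps of this step's class the bond that stands in S3-C9's place is further along at the saddle point than the one in O6-C4's, in 77 the other way round; in 23 the two are level or no call can be made; in this step O6-C4 is the further along.

In this step's class the bonds have come within 2 points of the class's median in eight of ten or more of the steps: so much to allow for on a next step of the class. At the more reliable ωB97M-V/def2-TZVP the median reaction energy for the 1,3-dipolar cycloaddition of a sulfine to an alkyne would be about -49 kcal/mol in place of -56.6 kcal/mol.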